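How high is the barrier for `c1cnc2ccccc2c1-c1nnn([C@H](c2ccc(C)cc2)CC[OH:8])c1.n1(C)cc[n+:2](c1)[C:1](C)=O.[C:4](C)(=O)[O-:3]>>c1(ccnc2c1cccc2)-c1cn([C@H](c2ccc(C)cc2)CC[O:8][C:1](=O)C)nn1.[OH:3][C:4](=O)C.Cn1cc[n:2]c1`, and what does its transition state look like?

The forecaster thought the acetyl methylimidazolium should be a very strong acylating agent. The change drawn is an acyl transfer from an acyl imidazolium ion to an alcohol, with a carboxylate taking the proton. It reasoned that the positively charged ring nitrogen could not donate much into the carbonyl, and that the ring would leave as a stable neutral molecule. The forecaster pictured O8 adding to C1 with H8 moving to O3 of the acetate.

Now follow its thinking on the height. In the gas phase the reactants should lie as a tight ion pair. The acetate should sit at the hydroxyl group and be held electrostatically near the cation. Part of that stabilisation would have to be given up because the acetate must lift the proton from a much less acidic alcohol. The forecaster argued that the charges would be neutralised in the step, and that the proton transfer would be coupled to bond formation at C1. It reasoned that no free alkoxide would appear. It guessed its barrier from the balance of those points.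

Next comes your second question, the look of the transition state. The forecaster reasoned that a tetrahedral species from the addition should be barely stable or unstable, since the cationic imidazolium would be such a good leaving group. It expected the critical point to be the addition and proton transfer event with the leaving group only starting to go. It thought C1-N2 should be stretched as C1 turned pyramidal. It thought that bond should remain unbroken. It expected the proton past its midpoint and closer to O3. The forecaster reasoned that the forming oxygen-carbon bond would need O8 to carry substantial negative charge. It mistakenly judged the acetate the better home for the proton once alkoxide character developed; an alkoxide is in fact a much stronger base than acetate.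

Now to the calculation. The origin of coordinates and energies is a neural network potential named OrbMol v2. The potential imitates ωB97M-V/def2-TZVPD. Electronic energies were corrected by a small network trained on like steps at the potential's target DFT level. As for the energies, counting starts at the minimum at the start of the path, in gas-phase electronic energy; at the reactant end the molecules form a single complex. The step as a whole carries a -17.7 kcal/mol reaction energy from one end of the path to the other, with the products together as one complex. The height you asked about comes out as an activation barrier of 12.0 kcal/mol. The blind guess of 12.0 kcal/mol for the barrier turned out right to the printed digit. Just one starting conformer and arrangement of the partners was followed.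

On the bonds themselves, bond orders are of Wiberg's kind, by GFN2-xTB. Begin with the new bond to the alcohol oxygen. The saddle point shows O8-C1 measuring 1.86 Å in the transition structure and an O8-C1 bond order of 0.38. The product side has an O8-C1 distance of 1.36 Å at the product end of the path.

Take C1-N2 next, the bond to the leaving ring. The reactant side has C1-N2 measuring 1.46 Å at the reactant end of the path, and the saddle point has C1-N2 measuring 1.54 Å in the transition structure. The guess of 1.62 Å for C1-N2 ended up 0.08 Å too long. The same bond carries a C1-N2 bond order of 0.78.

Over on the acetate, the saddle point has a C4-O3 bond order of 1.35.

Then the proton. Around H8, the reactant side has O8-H8 measuring 0.99 Å at the reactant end. The saddle point has O8-H8 at 1.19 Å in the transition state and an O8-H8 bond order of 0.41. That leaves H8-O3, where the saddle point has an H8-O3 bond order of 0.41. The product side has H8-O3 at 0.98 Å at the product end of the path. In the saddle point itself the calculation places the proton at an H8-O3 distance of 1.22 Å at the saddle. The forecast of 1.15 Å for H8-O3 ended up 0.07 Å too short. Electronic energies include no zero-point energy, while a hydrogen moves in this step. At the end of this path the imidazole has left the carbon; a shallow tetrahedral adduct on the way is not ruled out at the reference level.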